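`N#C[C:6](C#N)=[CH:2][CH2:4][N:1]=[N+:7]=[N-:5]>>N#C[C:6](C#N)([CH:2]=[CH2:4])[N:5]=[N+:7]=[N-:1]`

`c1cc([C:6](c2ccncc2)=[CH:2][CH2:4][N:1]=[N+:7]=[N-:5])ccn1>>c1cc([C:6](c2ccncc2)([N:5]=[N+:7]=[N-:1])[CH:2]=[CH2:4])ccn1`

Each of the two reactions drawn here, read from left to right, is a [3,3]-sigmatropic shift of an allylic azide (Winstein rearrangement).

Same in both: an allylic chain of three carbons, C4, C2 and C6, with the double bond between C2 and C6, and C4 a methylene carbon holding the azide through N1. The azide is a chain of three nitrogens, with N7 in the middle and N5 at the free end. The bond changes are shared too, so I'll write them once. N5-C6 forms, and N1-C4 breaks in the same step. C2-C6 drops to a single bond and C4-C2 rises to a double bond. Note for the nitrogens: N5 ends up as the one on carbon, N1 ends up at the free end, and N7 stays in the middle.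

The one thing that differs between the members is the group on C6, and it sits right on a reacting atom: C6 is the carbon that gains the new bond to N5. The cyano member has two cyano groups on C6. The 4-pyridyl member has two 4-pyridyl groups there, each a pyridine ring attached through the carbon opposite its ring nitrogen.

Products: in the cyano member, C6 ends up with four substituents, namely its two cyano groups, the azide through N5, and a vinyl group made of C2 and C4, with C4 as the terminal methylene. The 4-pyridyl member gives the same arrangement, with its two 4-pyridyl groups on C6.

The barriers are told in electronic energy, in the gas phase; gaps of 1.0 kcal/mol or less are left uncalled; no structure is optimised anew for either level: the geometries are those of B3LYP-D3(BJ)/def2-SVP; a barrier means, for both members, the height above the reactant at its lowest located minimum.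

At M06-2X/def2-TZVP the barrier is 36.3 kcal/mol for the cyano member and 30.3 kcal/mol for the 4-pyridyl member, a gap of 6.0 kcal/mol with the 4-pyridyl member as the lower.

The cyano member comes to a barrier of 35.2 kcal/mol at ωB97M-V/def2-TZVP, the 4-pyridyl member to one of 29.3 kcal/mol: the 4-pyridyl member has the lower one, by 5.9 kcal/mol.

From M06-2X/def2-TZVP to ωB97M-V/def2-TZVP the cyano member's barrier moves by -1.1 kcal/mol and the 4-pyridyl member's by -1.0 kcal/mol; the 4-pyridyl member's barrier less the cyano member's makes a gap of -6.0 kcal/mol before the change and of -5.9 kcal/mol after, a move of 0.1 kcal/mol.

Among 106 counted pairs that 82 reactions of the class form, a gap moves by 0.3 kcal/mol in the median where a barrier moves by 0.9 kcal/mol (sizes alone), and by 0.4 kcal/mol or less in eight pairs of ten; where the gap is called at M06-2X/def2-TZVP, in 88 pairs, the order holds at ωB97M-V/def2-TZVP in 88, turns in none and is too close to call in none; this pair is one of those counted.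

Should a further pair of this class come up, what the gap is at M06-2X/def2-TZVP serves as the estimate at ωB97M-V/def2-TZVP, and 0.4 kcal/mol is what eight of ten keep within; against a gap's 0.3 kcal/mol, a barrier's own median move is 0.9 kcal/mol: twice as much or more; none of these numbers says how accurate either level is.

This pair's own move of the gap, 0.1 kcal/mol, lies within the 0.4 kcal/mol of eight in ten; the order of the two holds, with the 4-pyridyl member the lower at M06-2X/def2-TZVP as at ωB97M-V/def2-TZVP.

How often such an estimate holds was counted on some computed cases of the class; for further cases it may hold less often.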